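`CC(C)/[CH:7]=[S+:4]/[O-:8].C[C:1]#[C:3]Br>>CC(C)[C@@H:7]1[S:4][O:8][C:1](C)=[C:3]1Br`

`COc1cccc(/[CH:7]=[S+:4]/[O-:8])c1.C[C:1]#[C:3]Br>>COc1cccc([C@@H:7]2[S:4][O:8][C:1](C)=[C:3]2Br)c1`

The two reactions shown share their class: either one, taken from left to right as drawn, is a 1,3-dipolar cycloaddition of a sulfine (a thiocarbonyl oxide) to an alkyne.

Both the isopropyl member and the 3-methoxyphenyl member have the same alkyne on the left-hand side, with a methyl group on C1 and a bromine atom on C3 of the C1-C3 triple bond. Its partner on that side is in each case a sulfine: C7 is double-bonded to S4, S4 carries a formal positive charge and is joined to O8, and O8 carries a formal negative charge. The right-hand side of each reaction is one neutral molecule with a five-membered ring of C7, S4, O8, C1 and C3. Two bonds form: C7-C3 and O8-C1. C7-S4 drops to a single bond, and C3-C1, triple on the left-hand side, is a double bond on the right-hand side. The formal charges on S4 and O8 are gone. C7 is drawn as a stereocentre on the right-hand side, with one hydrogen, S4, C3 and the varied group as its four substituents. The one group that changes is that substituent on C7. In the isopropyl member it is an isopropyl group, in the 3-methoxyphenyl member a 3-methoxyphenyl group, and on each side of each reaction it is bonded directly to C7, an atom whose bonds change. The methoxy group of the 3-methoxyphenyl member stands further off, at the meta position of the benzene ring counted from the ring carbon bonded to C7.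

What is compared throughout is the electronic reaction energy in the gas phase; the same structures, those optimised at B3LYP-D3(BJ)/def2-SVP, are used at both levels; right-hand side less left-hand side, taken between the separate, relaxed molecules of the two sides: that is either member's reaction energy; lower means more negative or less positive, and a lower member is named only where the two differ by more than 1.0 kcal/mol.

At B3LYP/def2-SVP the isopropyl member shows a reaction energy of -61.9 kcal/mol, the 3-methoxyphenyl member one of -57.2 kcal/mol; the isopropyl member's reaction energy is the lower of the two, by 4.7 kcal/mol.

The isopropyl member's reaction energy at B3LYP-D3(BJ)/def2-SVP amounts to -71.9 kcal/mol, the 3-methoxyphenyl member's to -66.8 kcal/mol: the isopropyl member is lower in reaction energy by 5.1 kcal/mol.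

On paper, the 3-methoxyphenyl member's reaction forwards and the isopropyl member's backwards add up to an exchange, whose energy is the 3-methoxyphenyl member's reaction energy less the isopropyl member's.

The shifts from B3LYP/def2-SVP to B3LYP-D3(BJ)/def2-SVP are -10.0 kcal/mol (the isopropyl member) and -9.6 kcal/mol (the 3-methoxyphenyl member); the difference reads +4.7 kcal/mol at B3LYP/def2-SVP and +5.1 kcal/mol at B3LYP-D3(BJ)/def2-SVP and so changes by 0.4 kcal/mol.

From 461 reactions of this class 566 pairs were formed and counted: by size, reaction energies shift by 8.4 kcal/mol in the median and differences change by 0.7 kcal/mol; eight in ten differences change by no more than 1.3 kcal/mol; for the 429 pairs that can be ranked at B3LYP/def2-SVP, the ranking at B3LYP-D3(BJ)/def2-SVP is the same in 390, reversed in 1 and too close to call in 38; this pair is part of that count.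

On a further pair from this class, the difference at B3LYP/def2-SVP serves as the estimate at B3LYP-D3(BJ)/def2-SVP, to within 1.3 kcal/mol eight times out of ten; in 390 of the 429 ranked pairs the lower member stays the same; single reaction energies are shifted at least twice as much, 8.4 kcal/mol against 0.7 kcal/mol in the median; the 1.3 kcal/mol reflects how the differences scatter, not how accurate either level is.

Carried over unchanged, this pair's difference would be off by 0.4 kcal/mol, within the 1.3 kcal/mol allowed; the ranking is the same both times: the isopropyl member lies lower at B3LYP/def2-SVP and at B3LYP-D3(BJ)/def2-SVP.

How often such an estimate holds was counted on some computed cases of the class; for further cases it may hold less often.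

A basis as small as def2-SVP describes oxidised sulfur poorly. On the same geometries the more reliable ωB97M-V/def2-TZVP gives reaction energies of -59.8 kcal/mol for the isopropyl member and -58.1 kcal/mol for the 3-methoxyphenyl member.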